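`F[C:8]1=[CH:5][C@@H:3](c2ccccc2)[N:4]=[N:9][CH2:2]1`

A phenyl group sits on C3 and a fluorine sits on C8 of the starting ring, and the whole change as drawn is `F[C:8]1=[CH:5][C@@H:3](c2ccccc2)[N:4]=[N:9][CH2:2]1>>F[C:8](/[CH:5]=[CH:3]/c1ccccc1)=[CH2:2].[N:4]#[N:9]`. Walk round that ring and you count six atoms: C2, C8, C5, C3, N4 and N9. C3 carries one hydrogen and the phenyl group, and it is bonded to C5 and N4. C2 is a plain methylene, bonded to N9 on one side and to C8 on the other. C8 and C5 share the one carbon-carbon double bond of the ring, and C5 carries one hydrogen. C3 is drawn as a stereocentre. The two nitrogens are joined to each other by a double bond, and each is bound to the carbon framework by one single bond. A synthetic chemist looks at that arrangement and sees a ring that can give up nitrogen gas, `[N:4]#[N:9]`. C3-N4 breaks and C2-N9 breaks, and N9-N4 rises to a triple bond. The carbons C2, C8, C5 and C3 remain as an open chain. C8-C2 rises to a double bond, C3-C5 rises to a double bond, and C5-C8 drops to a single bond. That chain is the diene `[CH2:2]=[C:8](F)/[CH:5]=[CH:3]/c1ccccc1`, with the fluorine on its inner carbon C8 and the phenyl group on its end carbon C3, and the stereocentre is gone. Two bonds break, and every other change is a change of order among bonds already there. How high is the saddle point between the ring and the two products?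

No structure was relaxed in a solvent: each number there rests on single points at the gas-phase geometries and is set against the gas phase; energies are electronic, at B3LYP-D3(BJ)/def2-SVP, the barrier counted from the minimum at the reactant end of the path; 0.5 kcal/mol or less counts as about the same. The calculation gives this step a barrier of 6.2 kcal/mol in the gas phase. C3 keeps its phenyl group through the step, and C8 keeps its fluorine. The conductor-like model raises the barrier by 0.9 kcal/mol in acetonitrile and raises it by 0.5 kcal/mol in toluene: the second counts as about the same as in the gas phase. SMD raises the barrier by 1.5 kcal/mol in acetonitrile and raises it by 1.0 kcal/mol in toluene. Between the conductor-like model and SMD the barrier differs most for acetonitrile: by 0.6 kcal/mol, SMD's being the higher. Charges are IAO charges. The labelled atoms are the six ring atoms as drawn, C2, C3, C5, C8, N4 and N9: C3-N4 and C2-N9 break, C3-C5 and C8-C2 rise to double bonds, N9-N4 rises to a triple bond, and C5-C8 drops to a single bond. The labelled atoms bear about as much charge, whatever its sign, at the transition state as at the reactant end of the path. Of every 100 steps computed alike whose labelled atoms bear about as much charge, signs aside, at the transition state, acetonitrile in the conductor-like model lowers the barrier in 48, leaves it about the same in 35 and raises it in 17: this step is one of the 17 with the higher barrier; in SMD acetonitrile raises this step's barrier.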